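Which bonds have to be made and broken in `Clc1ccccc1/[CH:2]=[CH:8]/[CH2:5][O:6][C:9]#[N:1]>>Clc1ccccc1[C@H:2]([N:1]=[C:9]=[O:6])[CH:8]=[CH2:5]`? N1-C2 has to form, and O6-C5 has to break.

The step drawn here, read from left to right, is a [3,3]-sigmatropic rearrangement of an allylic cyanate or thiocyanate to an isocyanate or isothiocyanate.

What is the reactant? In `[N:1]#[C:9][O:6][CH2:5]/[CH:8]=[CH:2]/c1ccccc1Cl`, C2 carries a benzene ring and one hydrogen, and a trans double bond joins it to C8. C8 carries one hydrogen and is bonded to the methylene carbon C5. C5 bears O6, and O6 bears C9, the carbon of the cyano group, whose triple bond runs to N1.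

What sits on the benzene ring? A chlorine atom stands on the ring carbon next to the one that bears C2. Neither the chlorine nor the ring has a bond on the list of changes.

Which other bonds change? Four bonds change their order as drawn. C8-C2 drops to a single bond, and C5-C8 rises to a double bond. C9-O6 rises to a double bond, and N1-C9 goes from a triple bond to a double bond.

Which atoms take part at the saddle point? The reacting atoms form a ring of six atoms there: N1, C9, O6, C5, C8 and C2, closed by the forming N1-C2 contact.

What is new in the product `[CH2:5]=[CH:8][C@@H:2]([N:1]=[C:9]=[O:6])c1ccccc1Cl`? C2 is now a stereocentre, bearing hydrogen, the chlorinated benzene ring, the isocyanate nitrogen N1 and a vinyl group. C5 is now the methylene end of that vinyl group.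

Electronic energies in the gas phase, barriers from the reactant at its lowest located minimum; both levels on geometries from B3LYP-D3(BJ)/def2-SVP.

21.1 kcal/mol at M06-2X/def2-TZVP, 18.3 kcal/mol at ωB97M-V/def2-TZVP: this step's barrier moves by -2.8 kcal/mol between the two.

Among the 165 steps of its class computed alike the median move is -2.2 kcal/mol; between -2.8 kcal/mol and -1.1 kcal/mol lie eight of ten: this step lies at the lower edge of that span.

In eight of ten or more of these steps the class's median, added to the barrier at M06-2X/def2-TZVP, gave the barrier at ωB97M-V/def2-TZVP to within 1.1 kcal/mol: on a next step of the class computed alike allow for that much.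

On this step itself 21.1 kcal/mol with the median added gives 18.9 kcal/mol, 0.6 kcal/mol from the 18.3 kcal/mol at ωB97M-V/def2-TZVP: within that allowance; with nothing added the two barriers lie 2.8 kcal/mol apart; this step is itself among the 165 steps counted.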